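Student: In `C[C@@H](O)COC=O`, which bonds have to change for it to fall apart into three carbonyl compounds, and how high is the climb?

Tutor: Let us read the drawing, `C[C@@H:2]([OH:6])[CH2:9][O:4][CH:5]=O`. C2 carries a methyl group, the hydroxyl group made of O6 and H6, and the methylene carbon C9. C9 is bonded to the ester oxygen O4, and O4 is bonded to the formyl carbon C5, which bears its own carbonyl oxygen and one hydrogen. The products are `C[CH:2]=[O:6]`, `[O:4]=[CH2:9]` and `O=[CH2:5]`. Comparing the two sides gives the list of changes. C5-H6 forms. O6-H6 breaks, C2-C9 breaks, and O4-C5 breaks. C2-O6 rises to a double bond, and C9-O4 rises to a double bond. Walk from H6 to O6, C2, C9, O4 and C5 and back to H6: the reacting atoms make a ring of six.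

Now to what one would expect from the drawing alone. A forecaster who saw only the structures reasoned that the carbon-carbon bond of the chain should be strong and that the ester oxygen should be a reluctant leaving group. It reasoned further that handing a hydrogen to a carbonyl carbon should be awkward, so it expected a high barrier of the kind it associated with neutral fragmentations through a cyclic array. On the sequence, the forecaster thought that the light hydrogen would move cheaply, and it expected the new bond at C5 to build up electron density that would then expel O4. The forecaster pictured the transition state about midway along the path. It expected the heavy-atom bonds to give way afterwards in a second phase, so that the path would show two stages over one transition state.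

Two conventions are needed for the walk along the path. For the energies, unless something else is named, an energy here is an electronic energy at B3LYP-D3(BJ)/def2-SVP in the gas phase, and a barrier is counted from the minimum at the reactant end of the path. For the bonds, the bond orders are of Wiberg's kind, in the IAO basis.

Look at the hydrogen and at the chain partway up the climb: at 26% of the stretch of the path in which the bonds change the electronic energy at B3LYP-D3(BJ)/def2-SVP in the gas phase is 59.9 kcal/mol above the minimum at the reactant end of the path, with C5-H6 at 1.70 Å (bond order 0.08), O6-H6 at 0.97 Å (0.77), C2-C9 at 2.17 Å (0.72), O4-C5 at 1.44 Å (0.98). Where does the summit stand? In the calculation the transition state lies at 48% of the stretch of the path in which the bonds change. On its position, the blind forecast that the transition state would be central holds: judged by how far the bond changes have come, the transition state is central.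

How high is that summit? The calculation gives an 88.3 kcal/mol barrier in electronic energy above the minimum at the reactant end of the path at B3LYP-D3(BJ)/def2-SVP in the gas phase. Beside it stands a 99.8 kcal/mol barrier in electronic energy above the minimum at the reactant end of the path at ωB97M-V/def2-TZVP//B3LYP-D3(BJ)/def2-SVP in the gas phase. On the height, the blind forecast of 48.0 kcal/mol for the barrier in electronic energy above the minimum at the reactant end of the path at B3LYP-D3(BJ)/def2-SVP in the gas phase came out 40.3 kcal/mol too low.

Do the four sigma bonds change one by one? Each has its own midpoint. For the hydrogen, O6-H6 reaches half of its change at 45% of the stretch of the path in which the bonds change, and C5-H6 reaches half of its change at 46% of that stretch. For the skeleton, C2-C9 reaches half of its change at 40% of that stretch, and O4-C5 reaches half of its change at 56% of that stretch. The forecast that the heavy-atom bonds would give way after the hydrogen had moved does not hold for C2-C9, which reaches its midpoint first. At the summit itself, C2-C9 is further along than O4-C5 at the transition state, and at the transition state, O4-C5 is less advanced than O6-H6. On the sequence the forecaster named, the blind forecast that C5-H6 would change before O4-C5 along the path has the numbers leaning for it: they put C5-H6 ahead, though not by enough on every measure for a firm call. On the shape of the path, the forecast that the path would run in two stages does not hold: the path has a single stage.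

Finally look at what still holds the three fragments to one another at the product end, with an eye on O4 and C5: at 99% of the stretch of the path in which the bonds change the electronic energy at B3LYP-D3(BJ)/def2-SVP in the gas phase is 60.7 kcal/mol above the minimum at the reactant end of the path, with C5-H6 at 1.11 Å (bond order 0.88), O6-H6 at 1.96 Å (0.03), C2-C9 at 2.60 Å (0.02), O4-C5 at 2.00 Å (0.20).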